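With so many numbers attached to one saddle point, which of them is the barrier of this step?

Let us begin with the drawing: `C/[CH:2]=[CH:9]/[CH:3]=[CH:6]/C.CC[C:8](C)=[S:1]>>CC[C@:8]1(C)[C@@H:2](C)[CH:9]=[CH:3][C@@H:6](C)[S:1]1`. In the diene `C/[CH:2]=[CH:9]/[CH:3]=[CH:6]/C`, the end carbons C2 and C6 each carry a methyl group, and C9 and C3 lie between them. In the thiocarbonyl compound `CC[C:8](C)=[S:1]`, C8 carries a methyl group and an ethyl group and is double-bonded to S1. Two bonds form, C2-C8 and C6-S1. C8-S1 drops to a single bond, C2-C9 drops to a single bond, C3-C6 drops to a single bond, and C9-C3 rises to a double bond. At the transition state the reacting atoms make a ring of six atoms, and its shape is exo, with ethyl as the reference group. The step drawn here, read from left to right, is a hetero-Diels-Alder reaction of a diene with a thiocarbonyl compound.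

How high is the climb to that saddle point? Does the answer move with the kind of energy, and with the level of theory? And where does the path end?

First we need a convention: energies are given in electronic energy at ωB97M-V/def2-TZVP//B3LYP-D3(BJ)/def2-SVP in the gas phase and a barrier is counted from the separated molecules, unless something else is named. On that footing, the calculation finds a barrier that comes to 13.9 kcal/mol in electronic energy above the separated molecules at ωB97M-V/def2-TZVP//B3LYP-D3(BJ)/def2-SVP in the gas phase.

Now go through the kinds of energy. Zero-point energy is the vibrational energy that a molecule retains even in its lowest vibrational state. With that term included, the step has a barrier that comes to 15.6 kcal/mol in electronic energy with zero-point energy above the separated molecules at ωB97M-V/def2-TZVP//B3LYP-D3(BJ)/def2-SVP in the gas phase. Enthalpy comes next, with a barrier that comes to 14.8 kcal/mol in enthalpy above the separated molecules at ωB97M-V/def2-TZVP//B3LYP-D3(BJ)/def2-SVP in the gas phase. A companion figure belongs beside it: the barrier, counted from the separated molecules, moves by 0.9 kcal/mol when enthalpy takes the place of electronic energy at B3LYP-D3(BJ)/def2-SVP in the gas phase: the two values count as about the same. Free energy then brings a barrier that comes to 29.3 kcal/mol in free energy (harmonic, 1 atm) above the separated molecules at ωB97M-V/def2-TZVP//B3LYP-D3(BJ)/def2-SVP in the gas phase. Treating the low modes in their own way, the calculation arrives at a barrier that comes to 29.4 kcal/mol in free energy (low modes after Grimme, 1 atm) above the separated molecules at ωB97M-V/def2-TZVP//B3LYP-D3(BJ)/def2-SVP in the gas phase. Switching the standard state yields a barrier that comes to 27.4 kcal/mol in free energy (harmonic, 1 M) above the separated molecules at ωB97M-V/def2-TZVP//B3LYP-D3(BJ)/def2-SVP in the gas phase. Applying both changes at once leaves a barrier that comes to 27.5 kcal/mol in free energy (low modes after Grimme, 1 M) above the separated molecules at ωB97M-V/def2-TZVP//B3LYP-D3(BJ)/def2-SVP in the gas phase.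

Next, keep the geometries and change the level, still looking at the same saddle point: the barrier in electronic energy above the separated molecules in the gas phase, always with the saddle point and the minima on both sides as optimised at B3LYP-D3(BJ)/def2-SVP, comes to 7.5 kcal/mol at B3LYP-D3(BJ)/def2-SVP, 20.8 kcal/mol at B3LYP/6-31G(d), 11.1 kcal/mol at B3LYP-D3(BJ)/def2-TZVP, 8.8 kcal/mol at PBE0-D3(BJ)/def2-TZVP and 13.9 kcal/mol at ωB97M-V/def2-TZVP. Taking the levels one at a time, in electronic energy in the gas phase, the change from B3LYP-D3(BJ)/def2-SVP to B3LYP/6-31G(d)//B3LYP-D3(BJ)/def2-SVP raises the barrier, counted from the separated molecules, by 13.3 kcal/mol. Likewise, in electronic energy in the gas phase, the change from B3LYP-D3(BJ)/def2-SVP to B3LYP-D3(BJ)/def2-TZVP//B3LYP-D3(BJ)/def2-SVP raises the barrier, counted from the separated molecules, by 3.6 kcal/mol. For the remaining functional, in electronic energy in the gas phase, the change from B3LYP-D3(BJ)/def2-SVP to PBE0-D3(BJ)/def2-TZVP//B3LYP-D3(BJ)/def2-SVP raises the barrier, counted from the separated molecules, by 1.3 kcal/mol.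

That leaves the end of the path. The step carries a reaction energy of -25.8 kcal/mol in electronic energy between the minima at the two ends of the path at B3LYP-D3(BJ)/def2-SVP in the gas phase. The path closes with a reaction energy of -31.4 kcal/mol in electronic energy between the minima at the two ends of the path at ωB97M-V/def2-TZVP//B3LYP-D3(BJ)/def2-SVP in the gas phase.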